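`C[C:1]1(C)[CH2:6][N:7](c2ccc(C(F)(F)F)cc2)[C:8]1=O>>C[C:1](C)=[CH2:6].O=[C:8]=[N:7]c1ccc(C(F)(F)F)cc1`

`COc1ccc([N:7]2[CH2:6][C:1](C)(C)[C:8]2=O)cc1>>COc1ccc([N:7]=[C:8]=O)cc1.C[C:1](C)=[CH2:6]`

Read from left to right, both reactions drawn here are of one class: each is a [2+2] cycloreversion of a beta-lactam to an alkene and an isocyanate.

The single change between the two structures is the aryl group on N7: the 4-(trifluoromethyl)phenyl member has a benzene ring carrying a trifluoromethyl group, and the 4-methoxyphenyl member has a benzene ring carrying a methoxy group. Note for later: in each member that substituent stands para to the ring carbon bonded to N7. The benzene ring is therefore attached directly to a reacting atom, N7, which loses a bond, while the trifluoromethyl or methoxy group itself sits further off, and none of its own bonds changes.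

The rest of the drawing is common to both. Each reactant is a four-membered ring made of C1, C6, N7 and C8. C1 carries two methyl groups, C6 is a methylene carbon, N7 is the amide nitrogen, and C8 is the carbonyl carbon, bonded to both C1 and N7. Two ring bonds break, C1-C8 and C6-N7, which are opposite edges of the square. C1-C6 rises to a double bond, which gives the alkene, with both methyl groups still on C1; this product is the same molecule from each member. N7-C8 rises to a double bond, which gives the aryl isocyanate, with C8 keeping its oxygen and N7 keeping its aryl group.

Electronic energy and the gas phase apply to every barrier here; no lower barrier is named where the two lie within 1.0 kcal/mol; the two barriers have the same kind of zero: the reactant at its lowest located minimum; both levels use one set of geometries, optimised at B3LYP-D3(BJ)/def2-SVP.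

The barriers at B3LYP/def2-SVP are 57.1 kcal/mol for the 4-(trifluoromethyl)phenyl member and 55.2 kcal/mol for the 4-methoxyphenyl member; the gap is 1.9 kcal/mol, and the lower barrier is the 4-methoxyphenyl member's.

At B3LYP-D3(BJ)/def2-SVP the barrier is 57.3 kcal/mol for the 4-(trifluoromethyl)phenyl member and 55.3 kcal/mol for the 4-methoxyphenyl member: the 4-methoxyphenyl member has the lower barrier, by 2.0 kcal/mol.

The barriers move by +0.2 kcal/mol for the 4-(trifluoromethyl)phenyl member and by +0.1 kcal/mol for the 4-methoxyphenyl member between B3LYP/def2-SVP and B3LYP-D3(BJ)/def2-SVP; the gap, the 4-methoxyphenyl member's barrier less the 4-(trifluoromethyl)phenyl member's, goes from -1.9 kcal/mol to -2.0 kcal/mol: a move of 0.1 kcal/mol.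

Over 41 counted pairs, made of 32 reactions of this class, a gap moves by 0.2 kcal/mol in the median where a barrier moves by 0.3 kcal/mol (sizes alone), and by 0.4 kcal/mol or less in eight pairs of ten; taken over the 14 pairs whose gap is called at B3LYP/def2-SVP: the same order at B3LYP-D3(BJ)/def2-SVP in 12, the other order in none, too close to call in 2; the class's count takes in this pair too.

If a further pair of this class is in question, what the gap is at B3LYP/def2-SVP serves as the estimate at B3LYP-D3(BJ)/def2-SVP, and eight of ten stay within 0.4 kcal/mol of that; a barrier by itself moves by 0.3 kcal/mol in the median, more than a gap (0.2 kcal/mol) but less than twice as far; none of these numbers says how accurate either level is.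

With 0.1 kcal/mol, the move of this pair's gap lies within the allowance of 0.4 kcal/mol; the 4-methoxyphenyl member has the lower barrier at B3LYP/def2-SVP and at B3LYP-D3(BJ)/def2-SVP alike: the order holds.

How often such an estimate holds was counted on some computed cases of the class; for further cases it may hold less often.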